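`OC[C@@H]1[NH:5][CH2:4]1`

Let us put the two bond changes on the board. C4-H4 breaks, and N5-H4 forms. Nothing else is asked of the molecule. We start from `OC[C@@H]1[NH:5][CH2:4]1`, a three-membered ring made of two carbons and the nitrogen N5, with a hydroxymethyl group on the ring carbon that is not C4. C4 is the ring methylene, and it is bonded directly to N5. H4 therefore travels between two atoms that are already neighbours in the ring.

Now we draw what is left behind: `OC[C@@H]1[NH2+:5][CH-:4]1`. N5 carries two hydrogens and a formal positive charge, C4 keeps one hydrogen and carries a formal negative charge. The ring itself is still drawn closed, and the hydroxymethyl group is drawn unchanged. The whole step on one line is `OC[C@@H]1[NH:5][CH2:4]1>>OC[C@@H]1[NH2+:5][CH-:4]1`.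

What do we want to know about it? How high is the saddle point above the starting aziridine? How far above the starting minimum does the charge-separated product lie? And how far does each answer differ when the energy is taken again with another level on the same set of optimised structures?

We need a convention for that, and we write it in the corner of the board: unless something else is named, an energy here is an electronic energy at B3LYP-D3(BJ)/def2-SVP in the gas phase, and a barrier is counted from the minimum at the reactant end of the path. The saddle point and the minima on both sides of it were optimised there, and every other level enters as a single point on those structures.

We begin with the climb at the geometry's own level, for which the calculation finds a barrier in electronic energy above the minimum at the reactant end of the path at B3LYP-D3(BJ)/def2-SVP in the gas phase that comes to 71.9 kcal/mol. Next in our column stands a barrier in electronic energy above the minimum at the reactant end of the path at B3LYP/def2-SVP//B3LYP-D3(BJ)/def2-SVP in the gas phase that comes to 72.1 kcal/mol. With the next level in the row we write down a barrier in electronic energy above the minimum at the reactant end of the path at M06-2X/def2-TZVP//B3LYP-D3(BJ)/def2-SVP in the gas phase that comes to 72.5 kcal/mol. The fourth entry for the hydrogen shift is a barrier in electronic energy above the minimum at the reactant end of the path at ωB97M-V/def2-TZVP//B3LYP-D3(BJ)/def2-SVP in the gas phase that comes to 70.0 kcal/mol.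

Now the second column, the energy of the product end, in the same order of levels. The optimised minima yield a 46.9 kcal/mol reaction energy in electronic energy between the minima at the two ends of the path at B3LYP-D3(BJ)/def2-SVP in the gas phase. Under it we enter a 47.5 kcal/mol reaction energy in electronic energy between the minima at the two ends of the path at B3LYP/def2-SVP//B3LYP-D3(BJ)/def2-SVP in the gas phase. Then comes a 47.0 kcal/mol reaction energy in electronic energy between the minima at the two ends of the path at M06-2X/def2-TZVP//B3LYP-D3(BJ)/def2-SVP in the gas phase. The column closes with a 45.8 kcal/mol reaction energy in electronic energy between the minima at the two ends of the path at ωB97M-V/def2-TZVP//B3LYP-D3(BJ)/def2-SVP in the gas phase.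

What remains is to set each barrier against the one at the geometry's own level, going down the board once again. For the first pair, in electronic energy in the gas phase, the change from B3LYP-D3(BJ)/def2-SVP to B3LYP/def2-SVP//B3LYP-D3(BJ)/def2-SVP moves the barrier, counted from the minimum at the reactant end of the path, by 0.2 kcal/mol, which counts as about the same. For the second pair, in electronic energy in the gas phase, the change from B3LYP-D3(BJ)/def2-SVP to M06-2X/def2-TZVP//B3LYP-D3(BJ)/def2-SVP moves the barrier, counted from the minimum at the reactant end of the path, by 0.6 kcal/mol, which counts as about the same. And for the third pair, in electronic energy in the gas phase, the change from B3LYP-D3(BJ)/def2-SVP to ωB97M-V/def2-TZVP//B3LYP-D3(BJ)/def2-SVP lowers the barrier, counted from the minimum at the reactant end of the path, by 1.9 kcal/mol.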